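How far does the barrier for this azide and this alkyne differ when I take another level of theory?

Begin with the bonds. In `[N-:6]=[N+:7]=[N:2]c1c(F)c(F)c(F)c(F)c1F`, N2 carries the ring with five fluorines, N7 is the central nitrogen and N6 is the terminal one. In `[CH:9]#[C:4]C(F)(F)F`, C4 carries the trifluoromethyl group and C9 carries the hydrogen. Two bonds have to be made, N2-C4 and N6-C9. None has to be broken outright. N7-N6 is drawn as a double bond in the azide, C4-C9 as a triple bond in the alkyne, and both stand as ring bonds in `Fc1c(F)c(F)c(-[n:2]2[n:7][n:6][cH:9][c:4]2C(F)(F)F)c(F)c1F`. The atoms N2, N7, N6, C9 and C4 make up the five-membered ring of that product.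

The saddle point and the minima on both sides were optimised at B3LYP-D3(BJ)/def2-SVP. Every other level here is a single point on those geometries. That leaves plain questions. How high is the barrier at the geometry's own level? What does each other level give, and by how much does it stand apart?

Before any number, one convention: the level is B3LYP-D3(BJ)/def2-SVP in the gas phase and the energies are given in electronic energy, unless something else is named; a barrier is counted from the separated molecules. The step has a barrier of 9.8 kcal/mol in electronic energy above the separated molecules at B3LYP-D3(BJ)/def2-SVP in the gas phase. Between its two sides the calculation gives a reaction energy of -73.0 kcal/mol in electronic energy between the separate, relaxed molecules of the two sides at B3LYP-D3(BJ)/def2-SVP in the gas phase.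

Now keep those geometries and turn to the other levels, one name after another. On those geometries the step has a barrier of 14.5 kcal/mol in electronic energy above the separated molecules at B3LYP/6-31G(d)//B3LYP-D3(BJ)/def2-SVP in the gas phase. Beside it stands a reaction energy of -68.0 kcal/mol in electronic energy between the separate, relaxed molecules of the two sides at B3LYP/6-31G(d)//B3LYP-D3(BJ)/def2-SVP in the gas phase. How large is the shift? Going from B3LYP-D3(BJ)/def2-SVP to B3LYP/6-31G(d)//B3LYP-D3(BJ)/def2-SVP, in electronic energy in the gas phase, raises the barrier, counted from the separated molecules, by 4.7 kcal/mol.

The next name follows on the same geometries. There the step has a barrier of 15.4 kcal/mol in electronic energy above the separated molecules at M06-2X/6-311+G(d,p)//B3LYP-D3(BJ)/def2-SVP in the gas phase. For the two sides the next entry is a reaction energy of -72.0 kcal/mol in electronic energy between the separate, relaxed molecules of the two sides at M06-2X/6-311+G(d,p)//B3LYP-D3(BJ)/def2-SVP in the gas phase. Against the geometry's own level, going from B3LYP-D3(BJ)/def2-SVP to M06-2X/6-311+G(d,p)//B3LYP-D3(BJ)/def2-SVP, in electronic energy in the gas phase, raises the barrier, counted from the separated molecules, by 5.6 kcal/mol.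

The same basis set returns with the name after that. On the same geometries the step has a barrier of 15.8 kcal/mol in electronic energy above the separated molecules at ωB97X-D/6-311+G(d,p)//B3LYP-D3(BJ)/def2-SVP in the gas phase. With it comes a reaction energy of -74.7 kcal/mol in electronic energy between the separate, relaxed molecules of the two sides at ωB97X-D/6-311+G(d,p)//B3LYP-D3(BJ)/def2-SVP in the gas phase. As for the shift, going from B3LYP-D3(BJ)/def2-SVP to ωB97X-D/6-311+G(d,p)//B3LYP-D3(BJ)/def2-SVP, in electronic energy in the gas phase, raises the barrier, counted from the separated molecules, by 5.9 kcal/mol.

That leaves one last name, with a basis set of its own. On the same geometries the step has a barrier of 15.6 kcal/mol in electronic energy above the separated molecules at ωB97M-V/def2-TZVP//B3LYP-D3(BJ)/def2-SVP in the gas phase. What does the reaction energy come to? The calculation arrives at a reaction energy of -73.9 kcal/mol in electronic energy between the separate, relaxed molecules of the two sides at ωB97M-V/def2-TZVP//B3LYP-D3(BJ)/def2-SVP in the gas phase. And for the shift of this last level, going from B3LYP-D3(BJ)/def2-SVP to ωB97M-V/def2-TZVP//B3LYP-D3(BJ)/def2-SVP, in electronic energy in the gas phase, raises the barrier, counted from the separated molecules, by 5.8 kcal/mol.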